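A forecaster working blind could see the structures of both sides, the bonds that change, the level, the medium and what was asked; the numbers of the calculation lay outside its view. The step, with labels on the reacting atoms, is `c1c(cccc1)Sc1c([CH:3]=[O:4])cc2cc(C)ccc2n1.C1[C@H]([N:9](/[CH:10]=[CH:2]/C)CC1)[C:6](=O)[OH:1]>>[O-:1][C:6]([C@@H]1CCC/[N+:9]1=[CH:10]\[C@@H:2](C)[C@@H:3]([OH:4])c1cc2c(nc1Sc1ccccc1)ccc(c2)C)=O`. What happens here is an addition of a proline enamine to an aldehyde.

The substrate `S(c1ccccc1)c1c(cc2cc(ccc2n1)C)[CH:3]=[O:4]` carries an aldehyde group, with C3 bonded to O4, on a fused ring system that also bears a phenylthio group. The propanal proline enamine `O=[C:6]([C@@H]1CCC[N:9]1/[CH:10]=[CH:2]/C)[OH:1]` has C2 double-bonded to C10, and C10 is bonded to N9 of a five-membered ring. That ring also bears a carboxylic acid group, whose oxygen O1 carries H1. The product is `c1cc(Sc2c(cc3cc(C)ccc3n2)[C@H:3]([OH:4])[C@@H:2](/[CH:10]=[N+:9]2\CCC[C@H]2[C:6](=O)[O-:1])C)ccc1`. Between the two sides, C3-C2 and O4-H1 form and H1-O1 breaks. C10-C2 becomes a single bond, N9-C10 becomes a double bond, and C3-O4 falls to a single bond. In the product, N9 bears a positive formal charge and O1 a negative one.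

The forecaster reasoned that separating charge would be costly, so the proton would have to move along with the formation of the carbon-carbon bond. The forecaster expected C3-C2 to be long but well developed at the transition state, since the enamine should be a strong donor and the electron-poor quinoline ring should activate the aldehyde. The forecaster expected the acid proton to be well advanced in its transfer, with H1-O1 stretched and the proton shared between the carboxylate and O4. The forecaster reasoned that the partners would release a large amount of energy on meeting, through attachment of the acid to the aldehyde oxygen and through contact between the aromatic substrate and the pyrrolidine ring. The forecaster reasoned that the climb beyond that contact would be eased by the proton transfer. The forecaster concluded that these two terms would nearly cancel, and it expected the transition state to lie below the separated reactants.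

Both energies and geometries rest on OrbMol v2, a neural network potential. Counting starts at the separate molecules, in gas-phase electronic energy, where nothing else is named. For the whole step the computation returns a -14.4 kcal/mol reaction energy, between the isolated, relaxed molecules of the two sides. This step carries a 5.7 kcal/mol barrier. The blind forecast of -2.0 kcal/mol for the barrier was 7.7 kcal/mol too low. A single initial conformer underlies the barrier.

The bond joining the two molecules appears as C3-C2 at 2.29 Å in the transition structure. The guess of 2.05 Å for C3-C2 lay 0.24 Å too short. On the other side of the step stands C3-C2 at 1.58 Å at the path's end.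

GFN2-xTB gave the bond orders, of Wiberg's kind. The three bonds that form or break show a bond order of 0.26 for C3-C2 at the transition state, a bond order of 0.49 for O4-H1 and a bond order of 0.31 for H1-O1. Around the enamine nitrogen stand a bond order of 1.46 for C10-C2 and a bond order of 1.35 for N9-C10. The two carbon-oxygen bonds show a bond order of 1.41 for C3-O4 and a bond order of 1.31 for O1-C6.

The proton remains. The bond to O4 appears as O4-H1 at 1.15 Å at the saddle, beside O4-H1 of length 0.98 Å at the product end. H1-O1 at the saddle, 1.27 Å, is longer than O4-H1, 1.15 Å. The acid group enters with an H1-O1 length of 0.97 Å at the path's reactant end. The same bond appears as H1-O1 at 1.27 Å in the transition structure. The guess of 1.25 Å for H1-O1 turned out 0.02 Å too short. The potential was trained to match ωB97M-V with def2-TZVPD. To match DFT on steps of this kind, the energy of the saddle point was lowered by three tenths of a kcal/mol.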